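As someone who makes rings like this, I start with the groups on the reacting atoms of `C[N-:2][N+:7]#[C:5]C(F)(F)F.COCC[C:3]#[CH:6]>>COCC[c:3]1[n:2](C)[n:7][c:5](C(F)(F)F)[cH:6]1`. N2 carries a methyl group and C5 carries the trifluoromethyl group. N7 stands between them, bonded to both. On the other molecule, C6 is the bare terminal carbon with its hydrogen, and C3 carries the two-carbon chain with the methoxy group at its end. Partner A is `C[N-:2][N+:7]#[C:5]C(F)(F)F`, which bears N2, C5 and N7, and partner B is `[CH:6]#[C:3]CCOC`, which bears C3 and C6.

As drawn, from left to right, this step is a 1,3-dipolar cycloaddition of a nitrile imine to an alkyne.

Two bonds form, C5-C6 and N2-C3. No bond breaks as drawn. The ring of the product holds N2, N7, C5, C6 and C3, and the methyl group, the trifluoromethyl group and the chain all stay on the atoms that brought them.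

From these structures the forecaster reasoned that the trifluoromethyl group would pull electron density out of partner A and lower its empty orbital. That should make partner A the electrophilic one, with C5 as its most reactive site. C6 should be the most polarizable end of partner B. The forecaster concluded that C5-C6 would be further along than N2-C3 at the transition state. It guessed a distance for each forming bond, with the carbon-carbon one the shorter of the two. The forecaster judged partner A to be activated by the trifluoromethyl group, and it guessed a barrier counted from the complex of the two partners.

Now for the saddle point itself. The optimised structure has lengths of 2.27 Å for C5-C6 and 2.59 Å for N2-C3 at the transition state. The forecast of 2.20 Å for C5-C6 is 0.07 Å shorter than the calculated value and counts as a hit. On the nitrogen-carbon distance, the forecast of 2.52 Å for N2-C3 is 0.07 Å shorter than the calculated value and counts as a hit. At the other end of the path the new ring has C5-C6 measuring 1.41 Å at the product end of the path and N2-C3 measuring 1.37 Å.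

How far have the two bonds come at the saddle point? Bond orders are Wiberg bond orders in the IAO basis and charges are IAO charges, at B3LYP-D3(BJ)/def2-SVP. The calculation shows a bond order of 0.23 for C5-C6 at the transition state and a bond order of 0.14 for N2-C3. C5-C6 has covered 17% of the way to its product bond order, and N2-C3 has covered 11% of the way to its product bond order. Along the path N2-C3 lags behind C5-C6. The blind forecast that C5-C6 would be further along than N2-C3 at the transition state has the numbers leaning in its favour: they put C5-C6 ahead, though not by enough on every measure for a firm call. The path has a single stage, and the saddle point is early.

How high is the climb, then? Unless something else is named, an energy here is an enthalpy at ωB97X-D/def2-TZVP on geometries from B3LYP-D3(BJ)/def2-SVP in the gas phase and a barrier is counted from the complex of the two partners. For this step the calculation comes to a barrier of 11.3 kcal/mol above the complex of the two partners, in enthalpy at ωB97X-D/def2-TZVP//B3LYP-D3(BJ)/def2-SVP in the gas phase. The blind forecast of 12.0 kcal/mol for the barrier in enthalpy above the complex of the two partners at ωB97X-D/def2-TZVP//B3LYP-D3(BJ)/def2-SVP in the gas phase lies 0.7 kcal/mol over the calculated value and counts as a hit.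

What does it cost to bend each partner into its shape at the saddle point? The electronic distortion energy of partner B at B3LYP-D3(BJ)/def2-SVP in the gas phase, 5.4 kcal/mol, is smaller than that of partner A, 10.0 kcal/mol. The 10.0 kcal/mol of electronic energy to distort partner A, the 5.4 kcal/mol of electronic energy to distort partner B and the electronic interaction energy of -10.4 kcal/mol between them add up to the barrier of 5.0 kcal/mol in electronic energy above the separated molecules at B3LYP-D3(BJ)/def2-SVP in the gas phase.

And with a solvent around the molecules? At B3LYP-D3(BJ)/def2-SVP, in electronic energy, the SMD (solvation model based on density) continuum model of toluene in place of the gas phase raises the barrier, counted from the separated molecules, by 1.2 kcal/mol. For the other solvent, at B3LYP-D3(BJ)/def2-SVP, in electronic energy, the SMD (solvation model based on density) continuum model of acetonitrile in place of the gas phase raises the barrier, counted from the separated molecules, by 2.0 kcal/mol.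

Where does the step end? The path closes with a -113.3 kcal/mol reaction energy between the minima at the two ends of the path, in enthalpy at ωB97X-D/def2-TZVP//B3LYP-D3(BJ)/def2-SVP in the gas phase.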